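`CC(=O)O[C:1]([CH:4]=[CH2:3])=[CH2:7].O=C1OC[CH:6]=[CH:9]1`

Two new carbon-carbon bonds have to be made here: C3-C6 forms and C7-C9 forms. No bond breaks outright. The diene `CC(=O)O[C:1]([CH:4]=[CH2:3])=[CH2:7]` carries an acetoxy group on C1, and its two methylene ends are C3 and C7. The other molecule is the five-membered unsaturated lactone `O=C1OC[CH:6]=[CH:9]1`, whose ring double bond is C6-C9, with C9 next to the lactone carbonyl group.

Reading the drawn structures through to `CC(=O)O[C:1]1=[CH:4][CH2:3][C@H:6]2COC(=O)[C@H:9]2[CH2:7]1`, the rest of the bookkeeping is plain. C3-C4 drops to a single bond, C1-C7 drops to a single bond, and C6-C9 drops to a single bond. C4-C1 rises to a double bond, which leaves the acetoxy group on an alkene carbon of a new six-membered carbocycle joined to the lactone ring along C6-C9.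

At the saddle point the reacting atoms form a ring of six atoms, and the approach that was located is the exo one. The saddle point and the minima on both sides were optimised at B3LYP-D3(BJ)/def2-SVP in the gas phase; every other level below is a single point on those structures.

What I want to know as somebody planning this cycloaddition is simple. How high is the barrier? How far does the answer depend on the level that is named beside it? And what happens to the reaction energy?

A word on conventions comes before any energy: unless something else is named, an energy here is an electronic energy at B3LYP-D3(BJ)/def2-SVP in the gas phase, and a barrier is counted from the separated molecules.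

The geometry's own level gives a 12.3 kcal/mol barrier in electronic energy above the separated molecules at B3LYP-D3(BJ)/def2-SVP in the gas phase. For the product side the same treatment yields a reaction energy in electronic energy between the separate, relaxed molecules of the two sides at B3LYP-D3(BJ)/def2-SVP in the gas phase that comes to -45.3 kcal/mol.

Next I take the level that has the same name minus its correction term. The single points there give a 22.7 kcal/mol barrier in electronic energy above the separated molecules at B3LYP/def2-SVP//B3LYP-D3(BJ)/def2-SVP in the gas phase. Set against the starting level, going from B3LYP-D3(BJ)/def2-SVP to B3LYP/def2-SVP//B3LYP-D3(BJ)/def2-SVP, in electronic energy in the gas phase, raises the barrier, counted from the separated molecules, by 10.4 kcal/mol. The product side comes out as a reaction energy in electronic energy between the separate, relaxed molecules of the two sides at B3LYP/def2-SVP//B3LYP-D3(BJ)/def2-SVP in the gas phase that comes to -37.2 kcal/mol.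

The third level has a different name altogether. Here the calculation finds a 16.2 kcal/mol barrier in electronic energy above the separated molecules at ωB97X-D/def2-SVP//B3LYP-D3(BJ)/def2-SVP in the gas phase. With it goes a reaction energy in electronic energy between the separate, relaxed molecules of the two sides at ωB97X-D/def2-SVP//B3LYP-D3(BJ)/def2-SVP in the gas phase that comes to -53.4 kcal/mol. As for the barrier against the geometry's own level, going from B3LYP-D3(BJ)/def2-SVP to ωB97X-D/def2-SVP//B3LYP-D3(BJ)/def2-SVP, in electronic energy in the gas phase, raises the barrier, counted from the separated molecules, by 3.9 kcal/mol. Outside that comparison, ωB97M-V/def2-TZVP, which benchmarks usually find more accurate, gives this step a barrier of 18.0 kcal/mol and a reaction energy of -46.3 kcal/mol on the same geometries.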